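Look at `[H]/[N:6]=[CH:3]/C(N)(N)[CH:1](O)[OH:5]` with me and think along with someone who has only the drawing. The forecaster thought at once of an internal redox transfer. C1 carries a hydrogen, H1, and a hydroxyl group whose oxygen is O5 and whose hydrogen is H5. One quaternary carbon away stands the imine, C3 doubly bonded to N6. The product is `NC(N)([CH2:3][NH2:6])[C:1](O)=[O:5]`. What must happen? C1-H1 breaks and C3-H1 forms. O5-H5 breaks and N6-H5 forms. C1-O5 rises to a double bond, and C3-N6 drops to a single bond.

How would the two hydrogens travel? The forecaster pictured H1 leaving C1 like a hydride while the lone pairs on O5 push toward C1. It reasoned that H5 would be released toward N6 as the imine takes up H1. The forecaster judged the route of H5 across the frame to be comfortable. The forecaster expected the route of H1 to be the awkward one. It reasoned that this cramped route, together with an imine carbon of limited appetite for a hydride, should push the barrier up. The forecaster expected C1-H1 to be clearly stretched at the saddle point. It expected O5-H5 to be stretched by a smaller amount, with the proton trailing the hydride. The step as a whole should release energy, yet the forecaster thought that the awkward motion of H1 would keep the saddle point near the middle of the path.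

Now you turn to the calculation, and you begin with geometry. In the transition state the reacting atoms form a ring of six atoms. Take the bond from C1 to its hydrogen. The optimised structures have C1-H1 at 1.11 Å at the reactant end of the path and then C1-H1 at 1.30 Å at the transition state. The forecast of 1.38 Å for C1-H1 was 0.08 Å too long, which counts as a hit.

And the hydroxyl hydrogen? Its bond begins with O5-H5 at 0.98 Å at the reactant end of the path, and the saddle point shows O5-H5 at 1.59 Å at the transition state. On this bond, the forecast of 1.15 Å for O5-H5 was 0.44 Å too short. The receiving side of the saddle point has N6-H5 at 1.09 Å and C3-H1 at 1.74 Å.

How far has each bond come? A word on terms for you: by bond order is meant the Wiberg bond order in the IAO basis, by charge the IAO charge, at B3LYP-D3(BJ)/def2-SVP. On the proton's side, O5-H5 stands at 78% of its change in bond order at the transition state, and N6-H5 stands at 75% of its change in bond order. On the side of H1, C1-H1 stands at 35% of its change in bond order, and C3-H1 stands at 26% of its change in bond order. For the sequence you can note that along the path C1-H1 lags behind O5-H5. The forecaster's guess that the proton would trail the hydride does not hold. Where does that place the saddle point on the path? On average the four forming and breaking bonds stand at 54% of their change in bond order at the transition state. The blind forecast that the transition state would be central holds: the transition state is central.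

What remains is the height of the climb. The convention comes in here: barriers are counted from the minimum at the reactant end of the path; unless something else is named they are given in electronic energy, in the gas phase, at ωB97M-V/def2-TZVP//B3LYP-D3(BJ)/def2-SVP. For this transfer the computed result is a barrier in electronic energy above the minimum at the reactant end of the path at ωB97M-V/def2-TZVP//B3LYP-D3(BJ)/def2-SVP in the gas phase that comes to 50.6 kcal/mol. As to that height, the blind forecast of 38.0 kcal/mol for the barrier in electronic energy above the minimum at the reactant end of the path at ωB97M-V/def2-TZVP//B3LYP-D3(BJ)/def2-SVP in the gas phase was 12.6 kcal/mol too low.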